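`[cH:4]1[cH:8][n:5][n:1][cH:7][n:11]1.C/[CH:6]=[CH:9]/[N+](=O)[O-]>>C[C@@H:6]1[C@H:8]2[CH:4]=[N:11][C@H:7]([N:1]=[N:5]2)[C@H:9]1[N+](=O)[O-]`

`[cH:4]1[cH:8][n:5][n:1][cH:7][n:11]1.C/[CH:6]=[CH:9]/CO>>C[C@@H:6]1[C@H:8]2[CH:4]=[N:11][C@H:7]([N:1]=[N:5]2)[C@H:9]1CO`

The two reactions shown share their class: either one, taken from left to right as drawn, is a Diels-Alder reaction of an azine with an alkene or allene.

The single change between the two reactions is the group on C9: a nitro group in the nitro member, a hydroxymethyl group in the hydroxymethyl member. On the left-hand side of each stand two molecules. One is the same six-membered azine ring, with the atoms in the ring order C4, C8, N5, N1, C7, N11. The other is an open-chain alkene whose double bond joins C6, which bears a methyl group, to C9. On the right-hand side stands one bicyclic molecule, in which the bridgehead carbons C8 and C7 are linked by three two-atom bridges: C4-N11, N5-N1 and C6-C9. In both members, C8-C6 forms and C7-C9 forms. The double bond of the alkene is gone: C6-C9 drops to a single bond. In the azine ring, C8-N5, N1-C7, C4-C8 and C7-N11 each drop to a single bond, while N5-N1 and C4-N11 each rise to a double bond. The varied group stands directly on C9, an atom whose bonds change, on both sides: on the left on a carbon of the alkene double bond, on the right on a bridge carbon bonded to C6 and C7. It is attached through its nitrogen in the nitro member and through its methylene carbon in the hydroxymethyl member.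

Neither the kind of energy nor the medium changes: each number is an electronic reaction energy in the gas phase; reaction energies are ranked with their signs, the more negative being the lower, and not ranked at 1.0 kcal/mol or less apart; reactants and products keep the structures optimised at B3LYP-D3(BJ)/def2-SVP, at whichever level their energy is computed; right-hand side less left-hand side, taken between the separate, relaxed molecules of the two sides: that is either member's reaction energy.

The nitro member's reaction energy at B3LYP-D3(BJ)/def2-SVP amounts to -12.6 kcal/mol, the hydroxymethyl member's to -19.0 kcal/mol, so that the hydroxymethyl member lies 6.4 kcal/mol lower.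

The reaction energies at ωB97M-V/def2-TZVP are -16.5 kcal/mol (the nitro member) and -21.4 kcal/mol (the hydroxymethyl member); the two differ by 4.9 kcal/mol, with the hydroxymethyl member the lower.

Run the hydroxymethyl member's reaction forwards and the nitro member's backwards, on paper: the energy of that exchange is the hydroxymethyl member's reaction energy less the nitro member's.

Putting ωB97M-V/def2-TZVP in place of B3LYP-D3(BJ)/def2-SVP shifts the nitro member's reaction energy by -3.9 kcal/mol and the hydroxymethyl member's by -2.4 kcal/mol; that takes the difference from -6.4 kcal/mol to -4.9 kcal/mol: a change of 1.5 kcal/mol.

Within the class (319 counted pairs from 277 reactions), a reaction energy shifts by 3.7 kcal/mol in the median, a difference by 0.6 kcal/mol (sizes only); eight in ten differences change by 1.2 kcal/mol at most; a lower member can be named at B3LYP-D3(BJ)/def2-SVP in 233 pairs: at ωB97M-V/def2-TZVP the same member is lower in 198, the other in 1, and the call is too close in 34; the pairs counted for the class include this pair.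

In the case of one more pair from this class, take the difference at ωB97M-V/def2-TZVP to be its value at B3LYP-D3(BJ)/def2-SVP: within 1.2 kcal/mol of that value eight times out of ten; the lower member stays the lower in 198 of 233 pairs that can be ranked; a difference changes by 0.6 kcal/mol in the median, a reaction energy on its own shifts by 3.7 kcal/mol: at least twice as much; the accuracy of either level is not what these counts test.

The rule, applied to this pair, misses by 1.5 kcal/mol, outside the 1.2 kcal/mol allowed; the hydroxymethyl member stays the lower member, at B3LYP-D3(BJ)/def2-SVP and at ωB97M-V/def2-TZVP.

How often such an estimate holds was counted on some computed cases of the class; for further cases it may hold less often.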